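`C=C[C:5]#[N+:1][O-:9].C/[CH:4]=[N:6]/c1ccc(Cl)cc1>>C=C[C:5]1=[N:1][O:9][C@H:4](C)[N:6]1c1ccc(Cl)cc1`

`Br[C:5]#[N+:1][O-:9].C/[CH:4]=[N:6]/c1ccc(Cl)cc1>>C[C@H:4]1[O:9][N:1]=[C:5](Br)[N:6]1c1ccc(Cl)cc1`

The pair shown is made of two reactions of a single class: each time, from left to right as drawn, a 1,3-dipolar cycloaddition of a nitrile oxide to an imine.

The vinyl member and the bromo member share one imine on their left-hand sides: C4 carries a methyl group and a hydrogen and is double-bonded to N6, and N6 carries an aryl ring with chlorine para to it. Beside this imine, each left-hand side has a nitrile oxide, a chain of C5, N1 and O9 with a triple bond C5-N1, a formal positive charge on N1 and a formal negative charge on O9. Each right-hand side is a single neutral molecule, built on a five-membered ring of C5, N1, O9, C4 and N6. The right-hand side has two bonds that the left-hand side lacks: C5-N6 forms and O9-C4 forms. None of the bonded atom pairs of the left-hand side comes apart. The triple bond C5-N1 is a double bond on the right, and N6-C4 drops to a single bond. The formal charges on N1 and O9 are gone. The one group that changes from member to member is the substituent on C5: a vinyl group in the vinyl member, a bromine atom in the bromo member. On both sides of each reaction this group is bonded directly to C5, an atom whose bonds change. In the ring of the right-hand side, that carbon stands between N1 and N6.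

Two reaction energies within 1.0 kcal/mol of each other are too close to call; otherwise the more negative one is named as the lower; the level B3LYP-D3(BJ)/def2-SVP and electronic energy are common to the four reaction energies; a reaction energy is, for both members, the difference between the separate, relaxed molecules of the two sides, left-hand side subtracted from right-hand side; structures are not part of the comparison: reactants and products are the gas-phase ones in both media.

The reaction energies in the gas phase are -38.8 kcal/mol (the vinyl member) and -44.1 kcal/mol (the bromo member); the bromo member's reaction energy is the lower of the two, by 5.3 kcal/mol.

The vinyl member has a reaction energy of -37.6 kcal/mol in a conductor-like polarizable continuum model of acetonitrile, the bromo member one of -43.8 kcal/mol, so that the bromo member lies 6.2 kcal/mol lower.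

On paper, the bromo member's reaction forwards and the vinyl member's backwards add up to an exchange, whose energy is the bromo member's reaction energy less the vinyl member's.

On going from the gas phase to the conductor-like model of acetonitrile the reaction energy of the vinyl member shifts by +1.2 kcal/mol, the one of the bromo member by +0.3 kcal/mol; the difference was -5.3 kcal/mol and becomes -6.2 kcal/mol: a change of 0.9 kcal/mol.

In this class, where 81 pairs of 67 reactions are counted, a reaction energy shifts by 0.7 kcal/mol in the median, a difference by 0.7 kcal/mol (sizes only); eight in ten differences change by 1.4 kcal/mol at most; of 67 pairs with a lower member in the gas phase, that member is still the lower in the conductor-like model of acetonitrile in 66, the other one in none, and the call is too close in 1; the pairs counted for the class include this pair.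

In the case of one more pair from this class, estimate the difference in the conductor-like model of acetonitrile by the one in the gas phase; eight times out of ten the two lie within 1.4 kcal/mol; the ranking is kept in 66 of 67 ranked pairs; single reaction energies are shifted no more than differences in this class: 0.7 kcal/mol against 0.7 kcal/mol in the median; the counts compare one setting with the other and give no verdict on the continuum model.

This pair's own difference changes by 0.9 kcal/mol between the two settings, within the rule's 1.4 kcal/mol; in the gas phase as in the conductor-like model of acetonitrile, the lower reaction energy belongs to the bromo member.

How often such an estimate holds was counted on some computed cases of the class; for further cases it may hold less often.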